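Two bonds change in `[n:4]1c2c(cccc2c(c(C(=O)NCCCCCCCC)c1)O)F.[CH3:1][Br:2]>>C(CCC)CCCCNC(c1c(c2cccc(F)c2[n+:4](c1)[CH3:1])O)=O.[Br-:2]`: N4-C1 forms and C1-Br2 breaks. In the substrate, N4 is a ring nitrogen with two ring neighbours and no third substituent, a member of a six-membered ring fused to a benzene ring that bears the fluorine. The same nitrogen ring also bears a hydroxyl group and an octyl amide group. In the products, N4 carries the methyl carbon C1 and a formal positive charge, and Br2 stands alone as bromide with a formal negative charge. Both reactants are neutral as drawn. The drawing shows a substitution of halide by a pyridine-type nitrogen.

So what do I quote as the barrier of this one saddle point? How high is it above the reactants? Does the figure change with the kind of energy? And which reference is it counted from: the two molecules apart, or the two partners as a pair?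

For these notes, gas-phase electronic energy is meant, counted from the separate molecules, where nothing else is named. OrbMol v2 (a neural network potential) gave both energies and geometries. On that convention the step has a barrier that comes to 29.4 kcal/mol in electronic energy above the separated molecules. The path was traced from a single starting conformer.

Next kind of energy on my list: free energy, with low modes after Grimme. That treatment places each vibration between an oscillator and a free rotor, and the softer the vibration, the closer to the rotor. The step then has a barrier that comes to 42.2 kcal/mol in free energy (low modes treated after Grimme, 298 K, 1 atm) above the separate molecules. Put as a shift, free energy in place of electronic energy raises the barrier measured from the separate molecules by 12.8 kcal/mol.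

Now the reference question, the second thing to keep straight when copying a number from these notes. Back in electronic energy, the step also carries a barrier that comes to 32.6 kcal/mol in electronic energy above the partners' complex. The electronic barrier is 3.2 kcal/mol higher from the partners' complex than from the isolated molecules. Free energy once more, for the pair as reference: the step has a barrier that comes to 35.5 kcal/mol in free energy above the two partners' complex. The potential approximates ωB97M-V with def2-TZVPD.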